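`C[C:2]1=[C:6](C(F)(F)F)[CH2:3][N:5]=[N:7][CH2:4]1`

Start with what hangs on the ring: a methyl group on C2 and a trifluoromethyl group on C6, the two carbons of its carbon-carbon double bond. The ring itself is `C[C:2]1=[C:6](C(F)(F)F)[CH2:3][N:5]=[N:7][CH2:4]1`, six atoms in all, and read round it runs C2, C6, C3, N5, N7, C4 and back to C2. C3 and C4 are methylene carbons, each with two hydrogens. C3 is bonded to C6 and N5, so the trifluoromethyl group sits on the carbon next to it. C4 is bonded to C2 and N7, so the methyl group sits on the carbon next to it. N5 and N7 bear no groups at all; they are simply joined to each other by a double bond, and each has one methylene carbon as its other neighbour. As a synthetic chemist I read that as an unsymmetrical ring: one side of the azo unit faces the methyl-bearing carbon, the other the carbon with the fluorinated group.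

Drawn in full, the step is `C[C:2]1=[C:6](C(F)(F)F)[CH2:3][N:5]=[N:7][CH2:4]1>>C[C:2]([C:6](C(F)(F)F)=[CH2:3])=[CH2:4].[N:5]#[N:7]`. The two products are the diene `C=C(C)C(=C)C(F)(F)F` and dinitrogen, `N#N`.

As drawn, from left to right, this step is a retro-Diels-Alder loss of dinitrogen from a 3,6-dihydropyridazine to a diene.

Now the bookkeeping, bond by bond. Two bonds break in this step: C3-N5 breaks and C4-N7 breaks. The two nitrogens leave the ring as one small molecule, and N5-N7 rises to a triple bond. On the carbon side, C3-C6 rises to a double bond and C2-C4 rises to a double bond, while C6-C2 drops to a single bond. The ring is gone in the products, and what stays behind is an open chain of four carbons, running C3, C6, C2, C4. C3 and C4 are now its methylene ends. The trifluoromethyl group is still on C6 and the methyl group is still on C2, so the two inner carbons of the diene each carry one group, and neither group changes its connections during the step.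

How far a bond has come means the share that it has made of its change in Wiberg bond order between the path's two ends; energies are electronic, at B3LYP-D3(BJ)/def2-SVP, in the gas phase, counted from the minimum at the reactant end of the path. The step has a barrier of 10.7 kcal/mol and a reaction energy of -30.8 kcal/mol. The saddle point in numbers: C3-N5 1.78 Å (bond order 0.61) and C4-N7 1.88 Å (bond order 0.55). On the mean the two breaking bonds have come 39% of their way at the saddle point; the 274 steps of its class computed alike show a median of 38%, eight of ten between 35% and 41%: this step lies inside that span. Cut in two at their median reaction energy, -31.5 kcal/mol, these steps stand so: the more downhill half has its saddle points at a median of 38%, the other half at 39%: within a point of each other: in this class the two halves do not part; this step is of the less downhill half. Its class beside two others computed alike, in the order of their median reaction energies; each gives that median and the median of how far the bonds have come at the saddle points: this step's own class, 274 steps: -31.5 kcal/mol, 38%; 45 steps of the kind a 1,3-dipolar cycloaddition of an azimine to an alkene: -26.9 kcal/mol, 39%; 210 steps of the kind an electrocyclic ring opening of a cyclobutene: -9.5 kcal/mol, 45%. A next step of this step's class has 3 points to allow for around the class's median: eight of ten or more of its steps keep within that. On the same geometries the more reliable ωB97M-V/def2-TZVP gives this step a reaction energy of -36.0 kcal/mol. At ωB97M-V/def2-TZVP the median reaction energy for this step's class would be about -36 kcal/mol in place of -31.5 kcal/mol.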